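`CO[C:4]1=[N:1][C@H:2](OC(F)(F)F)[CH2:3]1`

Start with what hangs on the ring. A methoxy group sits on C4, the ring carbon that carries the double bond to N1. A trifluoromethoxy group sits on C2, and that carbon also bears one hydrogen and is the one stereocentre in the molecule. Between these two substituted carbons lie two ring atoms. On one side is N1, which carries no group of its own and is bonded to C4 and C2. On the other side is C3, a plain methylene with two hydrogens, also bonded to C2 and C4.

The starting material is `CO[C:4]1=[N:1][C@H:2](OC(F)(F)F)[CH2:3]1`, and its ring has four atoms. Walking round it from the methoxy carbon, the order is C4, N1, C2, C3, and back to C4. The product is `C=C(/N=C/OC(F)(F)F)OC`, an open chain with two double bonds and no ring. The whole change, with the atoms labelled, is `CO[C:4]1=[N:1][C@H:2](OC(F)(F)F)[CH2:3]1>>CO[C:4](/[N:1]=[CH:2]/OC(F)(F)F)=[CH2:3]`. The formula stays the same on both sides, with one molecule going to one molecule and no hydrogen moving.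

At the reacting atoms, the ring opens as C3-C2 breaks. C3-C4 rises to a double bond, N1-C2 rises to a double bond, and C4-N1 drops to a single bond.

Read along the product from the methylene end, the chain runs C3, C4, N1, C2. C3 keeps both its hydrogens and is now the terminal carbon, bonded to C4 alone. The methoxy group stays on C4. The trifluoromethoxy group stays on C2, which keeps its hydrogen and is no longer a stereocentre. Both groups sit on the carbons that flank N1, in the ring and in the chain alike.

A card of this reaction's class is counted over 41 reactions that we have computed ourselves, each with a path that joins its two ends; each is, as drawn, a four-electron ring opening of a 1-azetine; all of them start from a 2-methoxy-1-azetine with a group at position 4. At ωB97M-V/def2-TZVP//B3LYP-D3(BJ)/def2-SVP in the gas phase, all energies are electronic; a barrier counts from the minimum at the reactant end of the path. Eight of ten barriers of the card lie between 27.7 kcal/mol and 38.9 kcal/mol; the median is 34.8 kcal/mol. With each member left out in turn, the median of the others misses its barrier by 2.9 kcal/mol on the mean and comes within two kcal/mol for 54% of them. Made without this reaction, the estimate is 34.8 kcal/mol. Computed for this reaction itself, the barrier is 32.3 kcal/mol. Among the card's barriers this one lies inside the span that holds eight of ten. At 2.5 kcal/mol too high, the estimate's miss is about as large as the card's mean error of 2.9 kcal/mol. At the saddle point, for C3-C2 the card's middle eight tenths run from 2.12 Å to 2.17 Å, the card's estimate is 2.16 Å, the calculated length 2.14 Å. Judged by how far the bond changes have come, the transition state is central.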